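Note to self, reading this step from the reactant end. Here there are two separate molecules and no bond between them: the azide `[N-]=[N+]=Nc1ccc(C(F)(F)F)cc1` and the alkene `C/C=C\CC#N`. With labels on the reacting atoms, the step as drawn is `FC(F)(F)c1ccc([N:4]=[N+:2]=[N-:8])cc1.C/[CH:6]=[CH:9]\CC#N>>C[C@H:6]1[N:8]=[N:2][N:4](c2ccc(C(F)(F)F)cc2)[C@H:9]1CC#N`.

Read the azide off that line. Its three nitrogens form a chain, N4, N2, N8. N4 is attached to the benzene ring, which carries the trifluoromethyl group para to it. N2 is the middle atom and bears the formal plus charge; N8 is the terminal atom and bears the formal minus charge. In the alkene, C6 and C9 are joined by the double bond. C6 carries the methyl group, and C9 carries a methylene group that leads on to the cyano group.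

The step drawn here, read from left to right, is a 1,3-dipolar cycloaddition of an azide to an alkene.

Now for what has to change. Two bonds form: N4-C9 and N8-C6. N4 therefore ends up on the carbon with the cyano-bearing arm, and N8 on the carbon with the methyl group. C9-C6 drops to a single bond, and N4-N2 drops to a single bond too. The product as drawn holds a five-membered ring made of three nitrogens and two carbons, with the benzene ring on N4 and a double bond between N8 and N2. The methyl group and the cyano group stay outside that ring.

Conventions for these notes: energies are given in electronic energy at B3LYP-D3(BJ)/def2-SVP in the gas phase and a barrier is counted from the complex of the two partners, unless something else is named. Also, the charges are IAO charges and the bond orders are of Wiberg's kind, in the IAO basis.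

The bonds to watch along the path are N4-C9 and N8-C6: 2% into the stretch of the path in which the bonds change, the electronic energy at B3LYP-D3(BJ)/def2-SVP in the gas phase stands at 10.0 kcal/mol above the complex of the two partners; N4-C9 is 2.53 Å long (bond order 0.05), N8-C6 is 2.57 Å long (0.06).

Where does the transition state lie? The transition state lies at 44% of the stretch of the path in which the bonds change.

How high is it? The climb comes out as a 19.3 kcal/mol barrier at B3LYP-D3(BJ)/def2-SVP in the gas phase, in electronic energy, above the complex of the two partners. Next to that stands a 24.3 kcal/mol barrier at ωB97M-V/def2-TZVP//B3LYP-D3(BJ)/def2-SVP in the gas phase, in electronic energy, above the complex of the two partners.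

Is that transition state early or late? Judged by how far the bond changes have come at the transition state, 36% on average (under 40% early, over 60% late), the transition state is early; the per cent of the stretch says where it lies on the way, which is another measure.

In the calculation, along the path the bonds change in one stage.

Look at N4-C9 and N8-C6 again: 76% into the stretch of the path in which the bonds change, the electronic energy at B3LYP-D3(BJ)/def2-SVP in the gas phase stands at 6.6 kcal/mol above the complex of the two partners; N4-C9 is 1.88 Å long (bond order 0.68), N8-C6 is 1.69 Å long (0.81).

The point at 76% of that stretch is not the path's end: its energy stands 28.0 kcal/mol above the minimum at the product end of the path.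

The step comes with a -21.4 kcal/mol reaction energy at B3LYP-D3(BJ)/def2-SVP in the gas phase, in electronic energy, between the minima at the two ends of the path.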